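Student: When `COc1ccccc1[C:5]#[N+:4][O-:1]` meets `C=CCl`, which carbon of the alkene ends up on the oxygen?

Tutor: Does O1 bond to the carbon that carries the chlorine, or to the bare methylene end? Let us read the labelled partners before anything else. In `COc1ccccc1[C:5]#[N+:4][O-:1]`, an aryl ring with a methoxy group hangs on C5, C5 is triply bonded to N4, and N4 carries O1. N4 has a formal positive charge and O1 a formal negative one. In `Cl[CH:7]=[CH2:3]`, C7 carries the chlorine and a double bond joins it to C3, the methylene end. The chain C5, N4, O1 offers two ends, C5 and O1, and the alkene offers two carbons. Each end takes one carbon, so a five-membered ring closes. There are two ways to pair them.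

One pairing runs `COc1ccccc1[C:5]#[N+:4][O-:1].Cl[CH:7]=[CH2:3]>>COc1ccccc1[C:5]1=[N:4][O:1][CH2:3][C@H:7]1Cl`. C5-C7 forms and O1-C3 forms, leaving the chlorine on the ring carbon next to C5. This is the substituted carbon at carbon path. The other pairing runs `COc1ccccc1[C:5]#[N+:4][O-:1].Cl[CH:7]=[CH2:3]>>COc1ccccc1[C:5]1=[N:4][O:1][C@@H:7](Cl)[CH2:3]1`. C5-C3 forms and O1-C7 forms, leaving the chlorine on the ring carbon next to O1. This is the substituted carbon at oxygen path. On both paths the alkene bond between C7 and C3 drops to a single bond, and the product draws C5 and N4 with a double bond.

Three questions stay open. How far apart are the pairing atoms at each transition state? How high is each barrier? Which product lies at the lower energy?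

One convention before we go on: bond orders are Wiberg bond orders in the IAO basis and charges are IAO charges, at B3LYP-D3(BJ)/def2-SVP. In both transition states the reacting atoms form a ring of five atoms: C5, N4, O1 and the two alkene carbons.

Take the substituted carbon at carbon path, where C7 pairs with C5 and C3 pairs with O1. The optimised saddle point has lengths of 2.17 Å for C5-C7 and 2.24 Å for O1-C3 at the transition state of the substituted carbon at carbon path. The alkene carbons there carry charges as well, with C7 with a charge of -0.17 e and C3 with a charge of -0.25 e.

Turn now to the substituted carbon at oxygen path, where C3 pairs with C5 and C7 pairs with O1. Its saddle point shows lengths of 2.15 Å for C5-C3 and 2.35 Å for O1-C7 at the transition state of the substituted carbon at oxygen path. The alkene carbons appear here as C3 with a charge of -0.32 e and C7 with a charge of -0.12 e. On the other side of the forming ring, the two paths are about the same in the charge on C5 and the charge on O1, all at the transition state.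

Where do these saddle points stand on the way from the separated partners to the ring? The transition state is early in both paths.

Now the heights of the two saddle points. The level is ωB97M-V/def2-TZVP//B3LYP-D3(BJ)/def2-SVP in the gas phase, the energies are given in electronic energy and a barrier is counted from the separated molecules, unless something else is named. In the calculation, the barrier in electronic energy above the separated molecules at ωB97M-V/def2-TZVP//B3LYP-D3(BJ)/def2-SVP in the gas phase on the substituted carbon at carbon path, 14.8 kcal/mol, and that on the substituted carbon at oxygen path, 14.8 kcal/mol, are about the same. Written as a gap, the barrier in electronic energy above the separated molecules at ωB97M-V/def2-TZVP//B3LYP-D3(BJ)/def2-SVP in the gas phase of the substituted carbon at oxygen path and that of the substituted carbon at carbon path lie 0.0 kcal/mol apart, which counts as about the same. For your question about the oxygen, the substituted carbon at carbon path and the substituted carbon at oxygen path lie too close to name a winner.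

The two rings are different molecules, `COc1ccccc1C1=NOC[C@H]1Cl` and `COc1ccccc1C1=NO[C@@H](Cl)C1`, and the third question concerns them. The reaction energy in electronic energy between the separate, relaxed molecules of the two sides at ωB97M-V/def2-TZVP//B3LYP-D3(BJ)/def2-SVP in the gas phase on the substituted carbon at carbon path, -47.2 kcal/mol, is higher than that on the substituted carbon at oxygen path, -52.2 kcal/mol. One more comparison of the two saddle points remains: the barrier in electronic energy above the separated molecules at B3LYP-D3(BJ)/def2-SVP in the gas phase on the substituted carbon at carbon path, 10.2 kcal/mol, and that on the substituted carbon at oxygen path, 10.2 kcal/mol, are about the same.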